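`CC(=O)/[CH:3]=[N+:1](/C)[O-:9].CC(C)[C:7]#[CH:8]`

Start with the bonds you have to make: C3-C8 forms, and O9-C7 forms. What happens to the bonds already there? C3-N1 drops to a single bond, and C8-C7, drawn triple on the left, stands as a double bond on the right. Nothing comes apart: every atom pair bonded on the left stays bonded on the right. Here is the step as drawn, so that you can check this for yourself: `CC(=O)/[CH:3]=[N+:1](/C)[O-:9].CC(C)[C:7]#[CH:8]>>CC(=O)[C@H:3]1[N:1](C)[O:9][C:7](C(C)C)=[CH:8]1`. Read it from the left. The first molecule has a methyl group on N1, an acetyl group on C3, a positive formal charge on N1 and a negative one on O9. The second carries an isopropyl group on C7 and a hydrogen on C8. On the right, C3, N1, O9, C7 and C8 make up one ring of five atoms.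

As drawn, from left to right, this step is a 1,3-dipolar cycloaddition of a nitrone to an alkyne.

The saddle point of this step is s-trans: the oxygen of the non-reacting carbonyl group on C3 lies on the side of its bond to C3 away from the double bond C3-N1.

Now the questions for today. How high is the barrier? And when you say "the barrier", which number do you mean, given that one saddle point can be quoted in several ways? Which way does each new term push it?

You need a convention before any number: unless the sentence names something else, read every energy as electronic energy at ωB97M-V/def2-TZVP on geometries from B3LYP-D3(BJ)/def2-SVP in the gas phase and every barrier as measured from the separated molecules. On that convention, the step has a barrier that comes to 10.7 kcal/mol above the separated molecules, in electronic energy at ωB97M-V/def2-TZVP//B3LYP-D3(BJ)/def2-SVP in the gas phase.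

Now put in the zero-point energy. Where does the saddle point stand then? You read a barrier that comes to 11.5 kcal/mol above the separated molecules, in electronic energy with zero-point energy at ωB97M-V/def2-TZVP//B3LYP-D3(BJ)/def2-SVP in the gas phase. Go on to enthalpy, and you have a barrier that comes to 11.0 kcal/mol above the separated molecules, in enthalpy at ωB97M-V/def2-TZVP//B3LYP-D3(BJ)/def2-SVP in the gas phase.

And free energy, the next kind on your way? Here you get a barrier that comes to 24.3 kcal/mol above the separated molecules, in free energy (harmonic, 1 atm) at ωB97M-V/def2-TZVP//B3LYP-D3(BJ)/def2-SVP in the gas phase. Put as a shift, the barrier, counted from the separated molecules, rises by 13.6 kcal/mol when free energy (harmonic, 1 atm) takes the place of electronic energy at B3LYP-D3(BJ)/def2-SVP in the gas phase. Treat the low modes differently, and the step shows a barrier that comes to 25.0 kcal/mol above the separated molecules, in free energy (low modes after Grimme, 1 atm) at ωB97M-V/def2-TZVP//B3LYP-D3(BJ)/def2-SVP in the gas phase.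

One choice remains. The standard state of a free energy for dissolved molecules is the reference concentration at which each species is taken to be present.

What do you read when you change to it? Harmonic modes give a barrier that comes to 22.4 kcal/mol above the separated molecules, in free energy (harmonic, 1 M) at ωB97M-V/def2-TZVP//B3LYP-D3(BJ)/def2-SVP in the gas phase. The treatment of low modes from before gives a barrier that comes to 23.1 kcal/mol above the separated molecules, in free energy (low modes after Grimme, 1 M) at ωB97M-V/def2-TZVP//B3LYP-D3(BJ)/def2-SVP in the gas phase.

All of these belong to one and the same saddle point. Where does the step lead?

The path has a reaction energy that comes to -41.3 kcal/mol between the minima at the two ends of the path, in electronic energy at B3LYP-D3(BJ)/def2-SVP in the gas phase.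

The calculation also shows a reaction energy that comes to -46.1 kcal/mol between the minima at the two ends of the path, in electronic energy at ωB97M-V/def2-TZVP//B3LYP-D3(BJ)/def2-SVP in the gas phase.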